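What does the drawing settle on its own? The first reaction is `Clc1ccc([N:6]=[N+:1]=[N-:4])cc1.C[C:3]#[C:8]c1ccoc1>>C[c:3]1[n:4][n:1][n:6](-c2ccc(Cl)cc2)[c:8]1-c1ccoc1`. The alkyne `C[C:3]#[C:8]c1ccoc1` carries a methyl group on C3 and a furyl ring on C8, each sitting directly on a carbon of the triple bond. The azide `[N-:4]=[N+:1]=[N:6]c1ccc(Cl)cc1` carries a 4-chlorophenyl ring on N6, and its other end is the bare terminal nitrogen N4. Two bonds form, N6-C8 and N4-C3, and the product `C[c:3]1[n:4][n:1][n:6](-c2ccc(Cl)cc2)[c:8]1-c1ccoc1` is a triazole with the aryl ring on N6 and the furyl ring on C8. The second reaction uses the same alkyne with the azide `[N-:4]=[N+:1]=[N:6]c1c(F)c(F)c(F)c(F)c1F`, which has a pentafluorophenyl ring on N6. That is the one change, and it sits on an atom that gains a bond.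

What should such a swap do, judged from the structures alone? The forecaster reasoned that the pentafluorophenyl ring would pull electron density out of the azide more strongly than a single para chlorine. The forecaster thought the alkyne electron-rich on account of its methyl group and furyl ring. It reasoned that a more electron-poor azide would be a better electrophilic partner for that alkyne. The forecaster expected a lower barrier for the pentafluorophenyl azide, and it guessed a figure for the gap.

What follows is electronic energy at ωB97M-V/def2-TZVP on geometries from B3LYP-D3(BJ)/def2-SVP in the gas phase, with each barrier counted from the separated molecules, wherever nothing else is named. On direction, the blind forecast that the pentafluorophenyl member would have the lower barrier holds: the barrier in electronic energy above the separated molecules at ωB97M-V/def2-TZVP//B3LYP-D3(BJ)/def2-SVP in the gas phase for the 4-chlorophenyl member, 19.8 kcal/mol, is higher than that for the pentafluorophenyl member, 18.2 kcal/mol. The blind forecast of 2.0 kcal/mol for the gap by which the pentafluorophenyl member would lie below the other, both barriers taken in electronic energy above the separated molecules at ωB97M-V/def2-TZVP//B3LYP-D3(BJ)/def2-SVP in the gas phase, came out 0.4 kcal/mol too large, which counts as a hit. A sceptic still wants that gap stated plainly, from one member to the other. The barrier in electronic energy above the separated molecules at ωB97M-V/def2-TZVP//B3LYP-D3(BJ)/def2-SVP in the gas phase of the pentafluorophenyl member lies 1.6 kcal/mol below that of the 4-chlorophenyl member.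

What, then, do the two transition states look like? Before any bond is judged, the terms must be fixed: the charges are IAO charges and the bond orders are of Wiberg's kind, in the IAO basis, at B3LYP-D3(BJ)/def2-SVP. The group sits on N6, and the bond to ask about is N6-C8, with its partner N4-C3 at the other end of the azide. How do these two distances stand in each member? N4-C3 at the transition state of the 4-chlorophenyl member, 2.08 Å, is shorter than N6-C8, 2.32 Å. With the five fluorines in place, N4-C3 at the transition state of the pentafluorophenyl member, 2.09 Å, is shorter than N6-C8, 2.31 Å.

Do the distances and the charges on the four atoms that gain a bond differ between the members? The two members are about the same in the N6-C8 distance, the N4-C3 distance, the charge on N6, the charge on N4, the charge on C8 and the charge on C3, all at the transition state. Where on the path does each saddle point sit? The transition state is early in both members. And where does the step end? The reaction energy in electronic energy between the separate, relaxed molecules of the two sides at ωB97M-V/def2-TZVP//B3LYP-D3(BJ)/def2-SVP in the gas phase for the 4-chlorophenyl member, -70.2 kcal/mol, and that for the pentafluorophenyl member, -70.4 kcal/mol, are about the same.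

One question remains: how far does the effect hang on the level? The barrier in electronic energy above the separated molecules at B3LYP-D3(BJ)/def2-SVP in the gas phase for the pentafluorophenyl member, 12.0 kcal/mol, is lower than that for the 4-chlorophenyl member, 13.8 kcal/mol.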